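Student: Which bonds change in this step, and what margin do I keep around its barrier for a further step of its kind?

Tutor: Take the step as drawn: `CC[S@@:7](=O)c1ncco1.C[C:3](=[O:5])[O:8][OH:1]>>CC[S@@:7](=O)(c1ncco1)=[O:1].C[C:3]([OH:5])=[O:8]`. S7 bears an ethyl group, one doubly bonded oxygen and a five-membered oxazole ring, joined through the ring carbon that stands between the ring nitrogen and the ring oxygen. In the second molecule, C3 bears a methyl group, the doubly bonded O5 and the singly bonded O8. O8 is joined to O1, and O1 carries the hydrogen H1.

The step drawn here, read from left to right, is an oxidation of a sulfoxide to a sulfone by a peracid. The barrier is computed for the neutral sulfoxide and the neutral peracid in the gas phase, so it gives no rate, and this step alone does not show how a sulfoxide compares with its sulfide.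

Two bonds form and two break. The peroxide bond O1-O8 breaks, and S7-O1 forms as a new bond to sulfur. O1-H1 breaks too, and H1-O5 forms as a new bond to the carbonyl oxygen of the peracid. In that same molecule, C3-O5 drops to a single bond, and O8-C3 rises to a double bond. In the products, S7 bears two doubly bonded oxygens beside its ethyl group and its ring, and C3 bears a hydroxyl group through O5.

B3LYP-D3(BJ)/def2-SVP for energies, geometries and harmonic frequencies alike, ideal gases at 298.15 K and 1 atm each; in this class two molecules meet at the saddle point, and barriers count from the separated molecules. Three terms lead from the electronic barrier to the free energy of activation: zero-point energy, thermal enthalpy, and minus the temperature times the entropy, each as a change. The electronic barrier of this step, 10.0 kcal/mol, becomes 20.2 kcal/mol in free energy: the correction amounts to +10.2 kcal/mol. Two molecules become one unit at the saddle point, so free motion turns into vibration: the entropy term alone comes to +10.4 kcal/mol. Over 53 counted steps of the class: a median correction of +11.0 kcal/mol, +10.4 kcal/mol to +11.7 kcal/mol for four in five; this step's correction lies under that range. A margin of 0.7 kcal/mol around the electronic barrier plus 11.0 kcal/mol took in at least four in five of these steps: keep it for a further step. Tried on this step: 10.0 kcal/mol and 11.0 kcal/mol add up to 21.0 kcal/mol; the calculation gives 20.2 kcal/mol: 0.8 kcal/mol off, outside the margin.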